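Let us put the two reactants side by side on the board and read off what sits where. The amino member is `C=[C:5](N)[N:7](N)/[C:2](C)=[N:9]/N`, the methyl member `C=[C:5](C)[N:7](N)/[C:2](C)=[N:9]/N`. In both, C5 is a carbon of a terminal double bond, and it hangs on N7. N7 bears an amino group of its own and is bonded to C2. C2 bears a methyl group and is doubly bonded to N9, which has an amino group as well. The one thing that differs is the third group on C5: an amino group here, a methyl group there. That group stands directly on a reacting atom.

What must change is the same in both drawings. N7-C5 breaks and C5-N9 forms. The drawn double bond at C2 sits toward N9 in the reactant and toward N7 in the product. The four reacting atoms C5, N7, C2 and N9 form a ring at the transition state. For the amino member the whole step is `C=[C:5](N)[N:7](N)/[C:2](C)=[N:9]/N>>C=[C:5](N)[N:9](N)/[C:2](C)=[N:7]\N`.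

What would one expect from the drawings alone? The forecaster pictured C5 at the transition state as a cation-like carbon bridged between the two nitrogens. It reasoned that the fragment from N7 through C2 to N9 would carry the electron density. An amino group on C5 should stabilise such a positive carbon through its lone pair, and a methyl group should offer much weaker help. The forecaster argued that two nitrogen lone pairs pushing into the same double bond would raise the amino reactant. The forecaster concluded that both effects would favour the amino member. It reasoned that the gap would be limited, since part of the donation should be present in the reactant too.

Now we need energies, and we fix the convention: unless something else is named, an energy here is an electronic energy at B3LYP-D3/TZVP in the gas phase, and a barrier is counted from the reactant as the data set optimised it on its own. The energies are the RGD1 data set's own, at B3LYP-D3/TZVP; the set assigned each saddle point to its reaction with a trained classifier and reports no path followed from any of them at a DFT level; bond orders and charges are ours, at B3LYP-D3(BJ)/def2-SVP on the data set's geometries. On which member has the advantage: the blind forecast that the amino member would have the lower barrier holds: the barrier in electronic energy at B3LYP-D3/TZVP in the gas phase (above the reactant as the data set optimised it on its own) for the amino member, 50.1 kcal/mol, is lower than that for the methyl member, 51.3 kcal/mol. The calculation gives the difference directly: the barrier in electronic energy at B3LYP-D3/TZVP in the gas phase (above the reactant as the data set optimised it on its own) of the amino member lies 1.2 kcal/mol below that of the methyl member. On its size: the blind forecast of 4.0 kcal/mol for the gap by which the amino member would lie below the other, both barriers taken in electronic energy at B3LYP-D3/TZVP in the gas phase (above the reactant as the data set optimised it on its own), came out 2.8 kcal/mol too large.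

Next we ask where each step comes out. The calculation finds that the reaction energy in electronic energy at B3LYP-D3/TZVP in the gas phase (between the molecules of the two sides, each as the data set optimised it on its own) for the methyl member, 0.0 kcal/mol, and that for the amino member, 0.0 kcal/mol, are about the same. As for the saddle points, the transition state is central in both members, and the two members are about the same in the mean share of their change in bond order that the two forming and breaking bonds have made and the synchronicity, all at the transition state.

That leaves the charges on the reacting atoms, and a word on definitions: the bond orders are of Wiberg's kind, in the IAO basis and the charges are IAO charges, at B3LYP-D3(BJ)/def2-SVP on the data set's geometries. The varied group stands on C5, and we look there to begin with. The calculation finds that the charge on C5 at the transition state of the methyl member, 0.17 e, is more negative than that at the transition state of the amino member, 0.25 e. Then the nitrogen that gives up C5: the charge on N7 at the transition state of the amino member, -0.13 e, is more positive than that at the transition state of the methyl member, -0.18 e. Then the nitrogen that receives it: the charge on N9 at the transition state of the amino member, -0.19 e, is more negative than that at the transition state of the methyl member, -0.13 e. Which of these charges goes along with the barrier in this pair? In this pair the lower barrier in electronic energy at B3LYP-D3/TZVP in the gas phase goes with the more negative charge on N9 at the transition state.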